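Start at the reactant end of the path, where no bond has begun to change yet; the reaction as drawn is `C1COC([C:1]#[N+:4][S-:7])O1.CC(C)(C)[C:3]#[CH:2]>>CC(C)(C)[c:3]1[s:7][n:4][c:1](C2OCCO2)[cH:2]1`. As drawn, from left to right, this step is a 1,3-dipolar cycloaddition of a nitrile sulfide to an alkyne.

Note to self: go through the two partners atom by atom. The nitrile sulfide `[S-:7][N+:4]#[C:1]C1OCCO1` has a chain of three reacting atoms, C1, N4 and S7. C1 is triply bonded to N4, N4 carries the formal plus charge, and S7 at the end of the chain carries the formal minus charge. Neither N4 nor S7 bears a substituent. The one group on C1 is a dioxolane ring, attached through its acetal carbon, and that carbon bears one hydrogen and two ring oxygens. The dioxolane is a five-membered ring: two oxygens, the acetal carbon between them on one side, two methylene groups between them on the other.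

The alkyne `[CH:2]#[C:3]C(C)(C)C` is a terminal one, with C2-C3 as its triple bond. C2 is the end carbon and bears one hydrogen. C3 is the inner carbon and bears a tert-butyl group, a quaternary carbon with three methyl groups on it.

Now the changes between the partners. Two bonds form in this step. C1-C2 is a new bond from the carbon of the nitrile sulfide to the hydrogen-bearing end of the alkyne, and S7-C3 is a new bond from the sulfur end to the alkyne carbon with the tert-butyl group. Nothing breaks. C1-N4 and C2-C3 both stay in place and go down in bond order: each is drawn triple in its reactant and is a ring bond in the product. The nitrogen-sulfur link stays as well, and the formal charges are gone from the product as drawn.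

The product `CC(C)(C)[c:3]1[cH:2][c:1](C2OCCO2)[n:4][s:7]1` is an isothiazole, a five-membered ring with sulfur and nitrogen side by side. Walk round it from sulfur: S7, then C3 with the tert-butyl group, C2 with its hydrogen, C1 with the dioxolane ring, N4, and back to S7. The two groups end up on the carbons flanking C2, the tert-butyl group next to sulfur and the dioxolane ring next to nitrogen.

Energies are electronic, at B3LYP-D3(BJ)/def2-SVP in the gas phase, counted from the complex of the two partners; how far a bond has come means the share made of its change in Wiberg bond order between the path's two ends. The step has a barrier of 11.6 kcal/mol and a reaction energy of -75.3 kcal/mol. The saddle point has C1-C2 at 2.19 Å (bond order 0.27) and S7-C3 at 3.08 Å (bond order 0.17). There the two forming bonds have come 18% of their way on the mean; in its class, 205 steps computed alike, the median is 18% and eight of ten lie between 16% and 20%: this step lies inside that span. Halved at the median of their reaction energies, -75.4 kcal/mol, these steps show a median of 17% at the saddle points of the more downhill half and of 19% in the other half: in this class the bonds have come less far at the saddle points of the more downhill steps; this step is of the less downhill half. Beside two other classes computed alike, from the most downhill on, each with its median reaction energy and the median of how far the bonds have come at its saddle points: this step's own class, 205 steps: -75.4 kcal/mol, 18%; 120 steps of the kind a propargyl Claisen-type [3,3]-sigmatropic rearrangement to an allene: -24.9 kcal/mol, 38%; 508 steps of the kind a [1,5]-sigmatropic hydrogen shift: -3.4 kcal/mol, 49%. Eight of ten or more of the steps of this step's class keep within 2 points of its median; allow for as much on a next step of the class; less far the more downhill that next step is.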